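The groups on and next to the reacting atoms can be read from the reaction as drawn, `CC[C:4]#[N+:9][CH2-:7].C1CC1[N:1]=[CH2:5]>>CC[C:4]1=[N:9][CH2:7][N:1](C2CC2)[CH2:5]1`. The step drawn here, read from left to right, is a 1,3-dipolar cycloaddition of a nitrile ylide to an imine. The nitrile ylide `[CH2-:7][N+:9]#[C:4]CC` supplies a chain of three atoms, C4, N9 and C7. C4 carries an ethyl group and is joined by a triple bond to N9, which has a formal positive charge. N9 has no substituent of its own; its other neighbour is C7, a methylene carbon with a formal negative charge. One end of this chain therefore carries the ethyl group, and the other end carries two hydrogens and no further group.

The imine `[CH2:5]=[N:1]C1CC1` supplies two atoms, C5 and N1, linked by a double bond. C5 is a methylene end, with two hydrogens and no further group. N1 carries a cyclopropyl group, attached through one carbon of its three-membered ring. The ethyl and cyclopropyl groups are drawn alike on both sides of the arrow.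

Between these atoms two bonds form. C4-C5 is a new bond, linking the ethyl-bearing carbon of the nitrile ylide to the methylene end of the imine. C7-N1 is a new bond, linking the methylene carbon of the nitrile ylide to the cyclopropyl-bearing nitrogen of the imine. C5-N1 drops to a single bond. C7-N9 is drawn as a single bond on both sides, and no bond breaks as drawn. The triple bond of the nitrile ylide appears in the product as a double bond, and the two formal charges are gone: the product is neutral as drawn.

The product `CC[C:4]1=[N:9][CH2:7][N:1](C2CC2)[CH2:5]1` contains a five-membered ring of three carbons and two nitrogens, running C4, N9, C7, N1, C5 and back to C4. In this ring C4 keeps the ethyl group and is doubly bonded to N9, which still has no substituent. C5 and C7 are ring methylene carbons on either side of N1, and N1 keeps the cyclopropyl group. At B3LYP-D3(BJ)/def2-SVP in the gas phase: electronic energies, counted from the complex of the two partners; a bond's progress is the share made of its change in Wiberg bond order between the path's two ends. 8.8 kcal/mol up to the saddle point, -57.8 kcal/mol from end to end of the path. The saddle point has C4-C5 at 2.27 Å (bond order 0.31) and C7-N1 at 2.44 Å (bond order 0.22). On the mean the two forming bonds have come 26% of their way at the saddle point; the 31 steps of its class computed alike show a median of 26%, eight of ten between 25% and 27%: this step lies at that median. Up to a reaction energy of -57.1 kcal/mol, their median, these steps make up the more downhill half, with saddle points at a median of 26%; the other half at 27%: within a point of each other: in this class the two halves do not part; this step is of the more downhill half. From class to class: of the 154 classes computed alike, the third whose median reaction energies are the most downhill (-108.0 kcal/mol to -35.0 kcal/mol) has its classes' saddle points at a median of 26%, the middle third 39%, the third at the uphill end (-10.0 kcal/mol to +38.3 kcal/mol) 51%; this step's class, at -57.1 kcal/mol, is of the first third; for related steps textbooks know this direction, the more downhill the earlier the saddle point, as the Hammond postulate. Eight of ten or more of the steps of this step's class keep within one point of its median; allow for as much on a next step of the class. For steps of this kind the more reliable ωB97M-V/def2-TZVP puts the reaction energy about 7 kcal/mol lower than B3LYP-D3(BJ)/def2-SVP does, which would make it about -65 kcal/mol for this step. At ωB97M-V/def2-TZVP the median reaction energy for this step's class would be about -64 kcal/mol in place of -57.1 kcal/mol.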